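`CC/[C:7](=[N:4]\C1CC1)[N:9](C)[C:8](C)=O`

In the reactant, C7 carries an ethyl group and is bonded to two nitrogens. N4 bears a cyclopropyl group and is double-bonded to C7, while N9 bears a methyl group and the acetyl group, attached through its carbonyl carbon C8. The step as drawn is `CC/[C:7](=[N:4]\C1CC1)[N:9](C)[C:8](C)=O>>CC/[C:7]([N:4](C1CC1)[C:8](C)=O)=[N:9]\C`. The step drawn here, read from left to right, is a 1,3-shift of an acyl group between the two nitrogens of an amidine. C8-N4 forms and C8-N9 breaks, N9-C7 rises to a double bond, and C7-N4 drops to a single bond. The acetyl and cyclopropyl groups now share N4, and the methyl group stands alone on N9.

From these structures the forecaster pictured a cyclic transition state through C7, N4, C8 and N9. The forecaster reasoned that the lone pair of N4 would be poorly aligned with the carbonyl pi system at such short range. It expected the amide conjugation at N9 to be largely lost before the new bond could compensate. These costs should push the barrier up; the nucleophilic imine nitrogen and its closeness to the acetyl group should keep it in check. For the two ends of the step, the forecaster reasoned that reactant and product were near twins. It expected the cyclopropyl group to lose a slight donation into the carbon-nitrogen double bond on moving to the amide nitrogen. It expected that group to sit less easily beside the acetyl group there. The product should therefore lie slightly above the reactant.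

Now the height of the climb. Unless something else is named, an energy here is an electronic energy at ωB97M-V/def2-TZVP on geometries from B3LYP-D3(BJ)/def2-SVP in the gas phase and a barrier is counted from the reactant at its lowest located minimum. The calculation places the saddle point at a barrier of 31.3 kcal/mol at ωB97M-V/def2-TZVP//B3LYP-D3(BJ)/def2-SVP in the gas phase, in electronic energy, above the reactant at its lowest located minimum. The blind forecast of 33.0 kcal/mol for the barrier in electronic energy above the reactant at its lowest located minimum at ωB97M-V/def2-TZVP//B3LYP-D3(BJ)/def2-SVP in the gas phase was 1.7 kcal/mol too high, which counts as a hit.

The next kinds of energy change the count. With zero-point energy, the climb stands as a barrier of 29.6 kcal/mol at ωB97M-V/def2-TZVP//B3LYP-D3(BJ)/def2-SVP in the gas phase, in electronic energy with zero-point energy, above the reactant at its lowest located minimum. Enthalpy brings a barrier of 29.6 kcal/mol at ωB97M-V/def2-TZVP//B3LYP-D3(BJ)/def2-SVP in the gas phase, in enthalpy, above the reactant at its lowest located minimum. Free energy brings a barrier of 29.5 kcal/mol at ωB97M-V/def2-TZVP//B3LYP-D3(BJ)/def2-SVP in the gas phase, in free energy (harmonic, 1 atm), above the reactant at its lowest located minimum. The low-mode treatment yields a barrier of 29.5 kcal/mol at ωB97M-V/def2-TZVP//B3LYP-D3(BJ)/def2-SVP in the gas phase, in free energy (low modes after Grimme, 1 atm), above the reactant at its lowest located minimum. The standard state of a free energy is the reference pressure or concentration assigned to each species. The other standard state gives a barrier of 29.5 kcal/mol at ωB97M-V/def2-TZVP//B3LYP-D3(BJ)/def2-SVP in the gas phase, in free energy (harmonic, 1 M), above the reactant at its lowest located minimum, and the low-mode treatment on that state gives a barrier of 29.5 kcal/mol at ωB97M-V/def2-TZVP//B3LYP-D3(BJ)/def2-SVP in the gas phase, in free energy (low modes after Grimme, 1 M), above the reactant at its lowest located minimum.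

The count can also start elsewhere. The minimum at the reactant end of the path is a starting point of its own, and from it the climb comes to a barrier of 31.4 kcal/mol at ωB97M-V/def2-TZVP//B3LYP-D3(BJ)/def2-SVP in the gas phase, in electronic energy, above the minimum at the reactant end of the path.

The path ends at the product. The step has a 1.7 kcal/mol reaction energy at ωB97M-V/def2-TZVP//B3LYP-D3(BJ)/def2-SVP in the gas phase, in electronic energy, between the minima at the two ends of the path. It also shows a 1.8 kcal/mol reaction energy at ωB97M-V/def2-TZVP//B3LYP-D3(BJ)/def2-SVP in the gas phase, in electronic energy, between the reactant and the product, each at its lowest located minimum. A further count gives a 3.1 kcal/mol reaction energy at B3LYP-D3(BJ)/def2-SVP in the gas phase, in electronic energy, between the minima at the two ends of the path. The blind forecast of 2.0 kcal/mol for the reaction energy in electronic energy between the reactant and the product, each at its lowest located minimum at ωB97M-V/def2-TZVP//B3LYP-D3(BJ)/def2-SVP in the gas phase was 0.2 kcal/mol too high, which counts as a hit.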